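Study notes on this step: `C=C[N:8]=[N+:6]=[N-:9].COC[C:2](C)=[CH2:5]>>C=C[N:8]1[N:6]=[N:9][CH2:5][C@@:2]1(C)COC`.

Seeing these structures, the forecaster judged that neither reacting molecule was strongly activated. The forecaster thought the vinyl group on N8 would lower the reactivity of the azide a little, and it thought the ether oxygen would only mildly perturb C2. The forecaster reasoned that the barrier would get no help from activation, and that the quaternary centre being built at C2 should add a bit to it.

As drawn, from left to right, this step is a 1,3-dipolar cycloaddition of an azide to an alkene.

Partner A is `C=C[N:8]=[N+:6]=[N-:9]`, which bears N6, N8 and N9, and partner B is `[CH2:5]=[C:2](C)COC`, which bears C2 and C5.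

Now the drawing itself. C2 carries a methyl group and a methoxymethyl group, and C5 is a bare methylene. N8 bears the vinyl group, N9 is the terminal nitrogen, and N6 is the central nitrogen, bonded to both. Two bonds form, N8-C2 and N9-C5, so a five-membered ring closes. N8-N6 and C2-C5 each drop to a single bond.

The forecaster argued that the terminal N9 was the slim end of the azide. The forecaster reasoned that the open methylene at C5 would let N9 come in closer than the substituted C2 would let N8. The forecaster concluded that both forming bonds would still be well short of complete at the transition state, and that this transition state would be central.

Now the calculation. Its saddle point has a single imaginary frequency of 346i cm-1, and the path has a single stage. How long are the forming bonds there? At the substituted carbon the optimised structure has N8-C2 at 2.21 Å at the transition state, and the finished bond stands as N8-C2 at 1.48 Å at the product end of the path. The blind forecast of 2.32 Å for N8-C2 at the transition state turned out 0.11 Å too long, which counts as a hit. Then comes the methylene side, with N9-C5 at 2.10 Å, and the finished bond stands as N9-C5 at 1.48 Å at the product end of the path. The blind forecast of 2.10 Å for N9-C5 at the transition state turned out exactly right, which counts as a hit. On the motion at the saddle point, N8-C2 makes up 34% of the stretching of the two forming bonds in the imaginary mode, and N9-C5 makes up 66% of the stretching of the two forming bonds in the imaginary mode.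

The charges are IAO charges and the bond orders are of Wiberg's kind, in the IAO basis, at B3LYP-D3(BJ)/def2-SVP. How far have the bonds come? The forming pair shows N8-C2 with a bond order of 0.28 at the transition state and N9-C5 with a bond order of 0.38. The bonds already present show N8-N6 with a bond order of 1.38, C2-C5 with a bond order of 1.51 and N6-N9 with a bond order of 2.09. N8-C2 has covered 30% of the way to its product bond order, and N9-C5 has covered 38% of the way to its product bond order. The two forming bonds have made 34% of their change in bond order on average. The blind forecast that the transition state would be central does not hold: the transition state is early.

Charge next. Between the molecules, partner A has taken up 0.10 e of charge at the transition state, and partner B has given up 0.10 e of charge at the transition state. On the azide side, set a charge of -0.26 e on N8 at the reactant end of the path beside a charge of -0.20 e on N8 at the transition state. On the alkene side, set a charge of 0.02 e on C2 at the reactant end of the path beside a charge of 0.06 e on C2 at the transition state.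

Energies last. Energies are given in electronic energy at M06-2X/def2-TZVP//B3LYP-D3(BJ)/def2-SVP in the gas phase and a barrier is counted from the complex of the two partners, unless something else is named. Getting partner A into its saddle-point shape takes an electronic distortion energy of partner A of 21.9 kcal/mol at B3LYP-D3(BJ)/def2-SVP in the gas phase. Partner B needs an electronic distortion energy of partner B of 8.1 kcal/mol at B3LYP-D3(BJ)/def2-SVP in the gas phase. Against these stands an electronic interaction energy of -16.6 kcal/mol between the two distorted partners at the transition state at B3LYP-D3(BJ)/def2-SVP in the gas phase. The 21.9 kcal/mol of electronic energy to distort partner A, the 8.1 kcal/mol of electronic energy to distort partner B and the electronic interaction energy of -16.6 kcal/mol between them add up to the barrier of 13.4 kcal/mol in electronic energy above the separated molecules at B3LYP-D3(BJ)/def2-SVP in the gas phase.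

For the whole step there is a -22.2 kcal/mol reaction energy between the minima at the two ends of the path, in electronic energy at M06-2X/def2-TZVP//B3LYP-D3(BJ)/def2-SVP in the gas phase. In the calculation the climb comes out as a 26.6 kcal/mol barrier above the complex of the two partners, in electronic energy at M06-2X/def2-TZVP//B3LYP-D3(BJ)/def2-SVP in the gas phase. The blind forecast of 21.0 kcal/mol for the barrier in electronic energy above the complex of the two partners at M06-2X/def2-TZVP//B3LYP-D3(BJ)/def2-SVP in the gas phase turned out 5.6 kcal/mol too low.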